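The bonds to make and break in `[H]/N=[CH:5]/[N:7]=[C:4](/N)C(N)O>>N=[C:5]=[N:7][CH:4](N)C(N)O`: C4-H5 forms, C5-H5 breaks. A class means here the same pattern of bonds that form, break or change their order, between the same elements; its members are steps of two public data sets, computed anew.

Note to self, start with the reactant. It is an open chain with N7 in the middle. At one end sits a terminal nitrogen carrying its own hydrogen and double-bonded to C5. C5 carries H5 and is joined by a single bond to N7, and N7 is double-bonded to C4. C5 has three neighbours: the terminal nitrogen, N7 and H5. C4 also has three: N7, an amino group and a side carbon. That side carbon bears an amino group, a hydroxyl group and a hydrogen of its own, and none of its bonds changes here.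

One molecule goes in and one comes out, so this is an isomerisation. H5 moves from C5 to C4, the carbon two bonds away across N7. At the saddle point the reacting atoms H5, C5, N7 and C4 form a ring of four atoms. In the same step C5-N7 rises to a double bond and C4-N7 drops to a single bond.

What is new in the product: C5 has lost its hydrogen and now stands between two double bonds to nitrogen, a carbodiimide unit. C4 now bears the former H5 and has four single bonds, to the former H5, N7, its amino group and the side carbon.

On geometries from B3LYP-D3(BJ)/def2-SVP throughout: electronic energies in the gas phase, with barriers from the minimum at the reactant end of the path. At M06-2X/def2-TZVP this step's barrier is 66.2 kcal/mol, at ωB97M-V/def2-TZVP 66.1 kcal/mol: a move by -0.1 kcal/mol. In its class, 44 steps computed alike, the same change comes to -1.3 kcal/mol in the median and to between -2.4 kcal/mol and 0.0 kcal/mol in eight of ten: this step lies inside that span. In eight of ten or more of these steps the class's median, added to the barrier at M06-2X/def2-TZVP, gave the barrier at ωB97M-V/def2-TZVP to within 1.3 kcal/mol: on a next step of the class computed alike allow for that much. For this step too the sum came within the allowance: 64.9 kcal/mol, 1.2 kcal/mol from its barrier at ωB97M-V/def2-TZVP; with nothing added the two barriers lie 0.1 kcal/mol apart; this step is one of the 44 steps counted.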